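A: On seeing `C=N[C:6](C)([CH3:2])[CH2:5][CH:7]=[O:9]`, the forecaster thought at once of a retro-ene fragmentation. The reacting atoms H2, C2, C6, C5, C7 and O9 can close a ring of six.

B: Read the bookkeeping off the drawing for me.

A: H2 leaves the methyl carbon C2 and goes to the carbonyl oxygen O9. C2-H2 breaks, O9-H2 forms, C6-C5 breaks. C6-C2 rises to a double bond, C7-C5 rises to a double bond, and C7-O9 drops to a single bond. The fragments are `C=CO` and `C=NC(=C)C`.

B: And how did the forecaster get from there to a barrier?

A: The forecaster reasoned that two strong sigma bonds would be largely broken at the top while the new pi bonds would be only partly made. It thought that this should make the fragmentation demanding. Against that, the forecaster judged the aldehyde oxygen to be a good acceptor for the hydrogen. The forecaster argued that the imine nitrogen on C6 would stabilise the developing double bond by conjugation, and that it would also weaken the bond to C5. Fragmentation at the quaternary carbon was expected to bring some further relief. The forecaster concluded that these features should pull the barrier below that of an unsubstituted aliphatic case.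

B: What about the geometry?

A: The forecaster pictured the breaking carbon-carbon bond as stretched beyond a normal single bond. The moving hydrogen was expected to sit between C2 and O9, with the new bond to oxygen a little longer than a finished one. The forecaster assumed that bond making and bond breaking would be similarly advanced, so it guessed a central transition state.

B: Then to the optimised structures. Begin with the hydrogen.

A: At the saddle point the calculation has an O9-H2 distance of 1.35 Å at the transition state, on the way to an O9-H2 distance of 0.98 Å at the product end of the path. On that distance, the blind forecast of 1.30 Å for O9-H2 at the transition state came out 0.05 Å too short, which counts as a hit. The bond that H2 is leaving starts with a C2-H2 distance of 1.10 Å at the reactant end of the path and shows a C2-H2 distance of 1.27 Å at the transition state.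

B: And the carbon-carbon bond?

A: It starts with a C6-C5 distance of 1.56 Å at the reactant end of the path, and the computed saddle point carries a C6-C5 distance of 2.76 Å at the transition state. The forecast of 2.10 Å for C6-C5 came out 0.66 Å too short.

B: How far have the bonds come in terms of bond order?

A: A word on definitions: the bond orders are of Wiberg's kind, in the IAO basis and the charges are IAO charges, at B3LYP-D3(BJ)/def2-SVP. For the skeleton, C6-C5 has made 81% of its change in bond order at the transition state. For the hydrogen transfer, C2-H2 has made 44% of its change in bond order, and O9-H2 has made 39% of its change in bond order. Against the guess that making and breaking would be similarly advanced, the breaking of C6-C5 is well ahead of the making of O9-H2. In direct comparison, the bond order of C2-H2 at the transition state, 0.55, is larger than that of C6-C5, 0.18.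

B: What of the sequence along the path?

A: Along the path C6-C5 changes before C2-H2, and along the path O9-H2 lags behind C6-C5. Still, along the path the bonds change in one stage.

B: Where does that put the transition state as a whole?

A: The three forming and breaking bonds have made 55% of their change in bond order on average at the transition state. As for its position, the blind forecast that the transition state would be central holds: this is a central transition state.

B: Now the energies. State the convention.

A: It is this: unless something else is named, an energy here is an electronic energy at ωB97M-V/def2-TZVP on geometries from B3LYP-D3(BJ)/def2-SVP in the gas phase, and a barrier is counted from the minimum at the reactant end of the path. The fragments come with a 24.8 kcal/mol reaction energy in electronic energy between the minima at the two ends of the path at ωB97M-V/def2-TZVP//B3LYP-D3(BJ)/def2-SVP in the gas phase.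

B: How high is the climb?

A: The calculation finds a barrier in electronic energy above the minimum at the reactant end of the path at ωB97M-V/def2-TZVP//B3LYP-D3(BJ)/def2-SVP in the gas phase that comes to 58.3 kcal/mol. Against that value, the blind forecast of 42.0 kcal/mol for the barrier in electronic energy above the minimum at the reactant end of the path at ωB97M-V/def2-TZVP//B3LYP-D3(BJ)/def2-SVP in the gas phase came out 16.3 kcal/mol too low.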